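`N[CH2:3][C@@H:2]1[CH2:1][O:8][CH2:9][C:6]([c:5]2ccccc2)([c:7]2ccccc2)[O:4]1`

Start at the amine nitrogen at the open end of the drawing. It hangs on C3, and C3 is bonded to C2, a ring carbon with a single hydrogen. From C2 the ring runs through C1, O8, C9, C6 and O4 and closes back on C2, with the ring oxygens facing each other across it. C6 is the loaded corner, holding a pair of phenyl rings entered at C5 and C7. The coordinates and energies come from a neural network potential named OrbMol v2. The moving part is the whole ring, C2-C1-O8-C9-C6-O4, with the phenyl rings and the aminomethyl arm carried along on it. The step is a 1,4-dioxane ring moving out of its chair.

The forecaster began from the bare ring, whose torsions looked softer than those of cyclohexane, and took its barrier and twist-boat energy as the baseline. At C6 the geminal pair forced one phenyl axial in the chair, but it faced only the axial hydrogen on C2 across O4 and the lone pairs of O8, so the penalty seemed mild yet real. The packed quaternary centre also appeared to pinch the internal ring angle, adding some strain to the start. As the ring twisted, the forecaster reasoned, C5 would swing toward a roomier isoclinal position while the phenyl rings rotated clear of each other, trimming both the barrier and the end energy. The aminomethyl arm on C2 was expected to stay roughly pseudo-equatorial and cost little, its amine perhaps leaning toward O4 or O8 for a weak contact and adjusting its rotamer along the path. The main cost remained the eclipsing around C1-C2 or C9-C6, made a touch worse if the torsion passed through C6. On that reasoning the forecaster committed to a barrier just under the baseline and a twist-boat somewhat above the start.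

Now the calculation. In the chair, C3 on C2 is equatorial, C5 on C6 is axial and C7 on C6 is equatorial. A chair with an axial group need not be the lower of the ring's two chairs. The two minima are a chair and a twist-boat. In the chair the total pucker of the ring is 0.56 Å, at the transition state 0.56 Å, in the twist-boat 0.71 Å. Barriers count from the first minimum, in gas-phase electronic energy. The ring pays a climb of 9.6 kcal/mol to the saddle point. The path was followed from a single initial conformer. For the barrier the guess was 10.0 kcal/mol, 0.4 kcal/mol too high. The second minimum sits 8.0 kcal/mol above the first. The twist-boat then faces a return barrier of 1.6 kcal/mol. The step stops short of the other chair, which was left out. For the end minus the start the forecast was 5.0 kcal/mol, 3.0 kcal/mol too low. The potential stands in for ωB97M-V/def2-TZVPD.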